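`N(C[CH:3]=[CH2:9])(c1c(c(cc(C(=O)N)[c:2]1)F)C)C(=O)c1cc(S(=O)(=O)Nc2ccccc2F)ccc1`

How long is the forming C9-C2 bond at the transition state of this step, and how high is the barrier? The reaction as drawn is `N(C[CH:3]=[CH2:9])(c1c(c(cc(C(=O)N)[c:2]1)F)C)C(=O)c1cc(S(=O)(=O)Nc2ccccc2F)ccc1>>c1cc(F)c(cc1)NS(=O)(=O)c1cccc(c1)C(N1c2c(C)c(F)cc(C(N)=O)[c:2]2[CH2:9][CH:3]C1)=O`. In kind, the step is a closure of a six-membered ring by an aryl radical on an allyl group. In the reactant, C2 is the radical centre of the benzene ring. One of its ring neighbours carries the primary amide group, and the other carries the tertiary amide nitrogen. That nitrogen also bears an aroyl group with a sulfonamide on it, and an allyl group whose methylene end, C9, is double-bonded to C3. The drawing demands one new bond: C9-C2 forms. No bond breaks, C9-C3 turns into a single bond, and the radical centre of the product is C3. What lengths do these two bonds have at the saddle point? The optimised structure there has C9-C2 at 2.42 Å at the saddle and C9-C3 measuring 1.34 Å in the transition structure. For comparison, the reactant has C9-C3 measuring 1.32 Å at the reactant end of the path. The product has C9-C2 at 1.51 Å in the path's last minimum and C9-C3 measuring 1.49 Å in the path's last minimum. What energies belong to these structures? Here, gas-phase electronic energy is meant, measured from the reactant-side minimum. The source of coordinates and energies is OrbMol v2, which is a neural network potential. The computation returns a 1.4 kcal/mol barrier. Where does the step end? It comes with a reaction energy that comes to -42.4 kcal/mol between the path's two minima. The barrier rests on one starting conformer. The potential was fitted to ωB97M-V/def2-TZVPD.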